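At the reactant end of the path lies `O=[C:8]1[N:9](CCC(F)(F)F)[C:4](=O)[N:2]1CCC(F)(F)F`, a molecule built on a four-membered ring of alternating carbon and nitrogen atoms. Going round the ring, the atoms are C8, N9, C4 and N2. Each of the carbons C8 and C4 carries an oxygen through a double bond, and each of the nitrogens N9 and N2 carries a three-carbon chain that ends in a trifluoromethyl group. Every ring bond is drawn single here. The two halves of the ring carry identical groups.

The reaction as drawn is `O=[C:8]1[N:9](CCC(F)(F)F)[C:4](=O)[N:2]1CCC(F)(F)F>>O=[C:8]=[N:9]CCC(F)(F)F.O=[C:4]=[N:2]CCC(F)(F)F`. As drawn, from left to right, this step is an uncatalysed cycloreversion of an isocyanate dimer (a 1,3-diazetidine-2,4-dione), computed in the gas phase. Two bonds break, N9-C4 and C8-N2, and these two share no atom. N9-C8 rises to a double bond, and N2-C4 rises to a double bond as well. N9 stays on C8, N2 stays on C4, and each pair leaves with its oxygen and its chain as `O=C=NCCC(F)(F)F` and `O=C=NCCC(F)(F)F`, one structure drawn twice.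

Two things are open along the path: the sequence of the two breaking bonds, and the place and height of the transition state. For the energies ahead, what follows is electronic energy at B3LYP-D3(BJ)/def2-SVP in the gas phase, with each barrier counted from the minimum at the reactant end of the path, wherever nothing else is named. The charges are IAO charges and the bond orders are of Wiberg's kind, in the IAO basis.

Do N9-C4 and C8-N2 change together, or one after the other? Along the path C8-N2 changes before N9-C4. C8-N2 is half changed at 36% of the stretch of the path in which the bonds change, and N9-C4 is half changed at 65% of that stretch.

Now the two breaking bonds, read along the path. The atoms to watch are N9 and C4 in one bond, C8 and N2 in the other: at 48% of the stretch of the path in which the bonds change, the electronic energy at B3LYP-D3(BJ)/def2-SVP in the gas phase is 33.5 kcal/mol above the minimum at the reactant end of the path, with N9-C4 at 1.55 Å (bond order 0.74), C8-N2 at 2.13 Å (0.33).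

Where does the transition state lie? The transition state comes at 63% of the stretch of the path in which the bonds change. And how far have the two breaking bonds changed there? At the transition state the two breaking bonds stand, on average, at 66% of their change in bond order; under 40% counts as early and over 60% as late, so it is late; the per cent of the stretch measures something else, the place on the way. Which of the two has come further at that point? C8-N2 is further along than N9-C4 at the transition state.

How high is this transition state? The calculation finds a barrier of 36.6 kcal/mol at B3LYP-D3(BJ)/def2-SVP in the gas phase, in electronic energy, above the minimum at the reactant end of the path. Right beside it stands a barrier of 36.6 kcal/mol at ωB97M-V/def2-TZVP//B3LYP-D3(BJ)/def2-SVP in the gas phase, in electronic energy, above the minimum at the reactant end of the path.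

Beyond the transition state, C8-N2 and N9-C4 are the bonds to read again: at 76% of the stretch of the path in which the bonds change, the electronic energy at B3LYP-D3(BJ)/def2-SVP in the gas phase is 33.9 kcal/mol above the minimum at the reactant end of the path, with N9-C4 at 1.89 Å (bond order 0.32), C8-N2 at 2.47 Å (0.04). The path goes on beyond the point at 76% of that stretch: the energy there is still 27.9 kcal/mol above the minimum at the product end of the path. The step as computed has a reaction energy of 6.0 kcal/mol at B3LYP-D3(BJ)/def2-SVP in the gas phase, in electronic energy, between the minima at the two ends of the path.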